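The bonds at stake in `C[n:4]1[n:3][c:6](-c2cccc(C#N)c2)[o:8][c:1]1=O>>C[N-:4][N+:3]#[C:6]c1cccc(C#N)c1.O=[C:1]=[O:8]` are two, and both break: C6-O8 and N4-C1. No bond forms between atoms that were apart. This is one molecule falling apart by itself, with no partner and no added reagent. The starting material is a five-membered ring with a benzene ring attached to it by a single bond, and it carries no formal charges. Going round the five-membered ring, N4 bears the methyl group and is joined to N3; N3 is double-bonded to C6; C6 carries the benzene ring and is joined to O8; O8 is joined to C1; and C1, which carries a carbonyl oxygen, is bonded to N4. The cyano group stands on the benzene ring, meta to the bond that leads to C6. The two cuts divide the ring atoms into a set of two, C1 and O8, and a set of three, C6, N3 and N4. The set of two leaves as carbon dioxide, where C1-O8 rises to a double bond. In the other product, an open chain, C6-N3 rises to a triple bond, N3 bears a positive formal charge and N4 bears a negative one.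

We have computed 47 reactions of this reaction's class ourselves and counted them into a card (a summary in numbers, counted over reactions of one class); as drawn, each of them is a loss of carbon dioxide from a 1,3,4-oxadiazol-2(3H)-one to a nitrile imine; all of them start from a 3-methyl-1,3,4-oxadiazol-2-one with an aryl or hetaryl group at position 5, a 3-ethyl-1,3,4-oxadiazol-2-one with an aryl or hetaryl group at position 5, or a 5-methyl-1,3,4-oxadiazol-2-one with an aryl or hetaryl group on nitrogen 3. The setting: electronic energy, ωB97M-V/def2-TZVP//B3LYP-D3(BJ)/def2-SVP, the gas phase; a barrier is measured from the minimum at the reactant end of the path. Eight of ten barriers of the card lie between 58.5 kcal/mol and 62.3 kcal/mol; the median is 60.2 kcal/mol. The card checks itself: one member is left out and estimated by the median of the rest, and so each in turn; the mean miss is 1.3 kcal/mol, and for 79% of the members the estimate comes within two kcal/mol. For this reaction, left out of the count, the card says 60.1 kcal/mol. Computed, this reaction's barrier comes to 62.5 kcal/mol. Held against the range that eight in ten of the card's barriers fill, this barrier lies over its upper end. Estimate and calculation lie 2.4 kcal/mol apart, the estimate too low; on the mean the card errs by 1.3 kcal/mol, so this miss is the larger. At the saddle point, for C6-O8 the card's middle eight tenths run from 2.28 Å to 2.48 Å, the card's estimate is 2.46 Å, the calculated length 2.46 Å; for N4-C1 the card's middle eight tenths run from 1.66 Å to 1.77 Å, the card's estimate is 1.68 Å, the calculated length 1.67 Å.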